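I start from the drawing: `C[C:5]1(C)[CH:7]=[C:6](Cl)[CH:3]=[CH:1][S:2]1>>C[C:5](C)=[CH:7]/[C:6](Cl)=[CH:3]\[CH:1]=[S:2]`. Two methyl groups sit on C5, and C5 is bonded to S2. C7 stands next to C5 and carries a hydrogen. The chlorine sits on C6, the ring neighbour of C7. The ring holds six atoms, one of them sulfur. S2-C5 is the bond that must break.

The step drawn here, read from left to right, is a six-electron ring opening of a 2H-thiopyran, in which the bond from sulfur to the saturated ring carbon breaks, to an open-chain thiocarbonyl compound with a cis middle double bond.

I follow the electrons around the ring. C7-C6 drops to a single bond, and C5-C7 rises to a double bond. C3-C1 drops to a single bond, and C6-C3 rises to a double bond. S2-C1 rises to a double bond.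

What should the energy do? The forecaster reasoned that the ring gives up a fairly strong carbon-sulfur single bond. It reasoned that the new carbon-sulfur pi bond would be weak from poor overlap. The forecaster concluded that the ring should be the lower minimum. The two methyl groups should help the open form somewhat. Conjugation of the new thiocarbonyl group with the diene should give some energy back. The chlorine should matter only slightly. The opening should therefore be uphill on balance. The forecaster reasoned that this uphill balance would raise the barrier. The two methyl groups and the weak breaking bond should lower it slightly.

Now I need a number. Energies are given in electronic energy at ωB97M-V/def2-TZVP//B3LYP-D3(BJ)/def2-SVP in the gas phase and a barrier is counted from the reactant at its lowest located minimum, unless something else is named. The climb comes out as a barrier that comes to 29.3 kcal/mol in electronic energy above the reactant at its lowest located minimum at ωB97M-V/def2-TZVP//B3LYP-D3(BJ)/def2-SVP in the gas phase. The blind forecast of 32.0 kcal/mol for the barrier in electronic energy above the reactant at its lowest located minimum at ωB97M-V/def2-TZVP//B3LYP-D3(BJ)/def2-SVP in the gas phase proved 2.7 kcal/mol too high.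

Next I move the zero. I read a barrier that comes to 29.3 kcal/mol in electronic energy above the minimum at the reactant end of the path at ωB97M-V/def2-TZVP//B3LYP-D3(BJ)/def2-SVP in the gas phase.

I keep the structures and change the method. Level after level on the same structures (the saddle point and the minima on both sides, from B3LYP-D3(BJ)/def2-SVP), the barrier in electronic energy above the reactant at its lowest located minimum in the gas phase reads 20.7 kcal/mol at B3LYP-D3(BJ)/def2-SVP, 26.8 kcal/mol at M06-2X/6-311+G(d,p), 25.7 kcal/mol at PBE0-D3(BJ)/def2-TZVP, 27.9 kcal/mol at ωB97X-D/def2-TZVP and 29.3 kcal/mol at ωB97M-V/def2-TZVP.

I take the shifts one at a time. Set against B3LYP-D3(BJ)/def2-SVP, M06-2X/6-311+G(d,p)//B3LYP-D3(BJ)/def2-SVP raises the barrier, counted from the reactant at its lowest located minimum, by 6.1 kcal/mol; both barriers are in electronic energy in the gas phase. Next, set against B3LYP-D3(BJ)/def2-SVP, PBE0-D3(BJ)/def2-TZVP//B3LYP-D3(BJ)/def2-SVP raises the barrier, counted from the reactant at its lowest located minimum, by 5.0 kcal/mol; both barriers are in electronic energy in the gas phase. The third comparison is this one: set against B3LYP-D3(BJ)/def2-SVP, ωB97X-D/def2-TZVP//B3LYP-D3(BJ)/def2-SVP raises the barrier, counted from the reactant at its lowest located minimum, by 7.2 kcal/mol; both barriers are in electronic energy in the gas phase.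

I change the medium last. Going from the gas phase to a conductor-like polarizable continuum model of toluene at B3LYP-D3(BJ)/def2-SVP, in electronic energy, moves the barrier, counted from the reactant at its lowest located minimum, by 0.1 kcal/mol: the two values count as about the same, and going from the gas phase to the SMD (solvation model based on density) continuum model of toluene at B3LYP-D3(BJ)/def2-SVP, in electronic energy, moves the barrier, counted from the reactant at its lowest located minimum, by 0.3 kcal/mol: the two values count as about the same. I repeat the check with the second solvent. Going from the gas phase to a conductor-like polarizable continuum model of acetonitrile at B3LYP-D3(BJ)/def2-SVP, in electronic energy, moves the barrier, counted from the reactant at its lowest located minimum, by 0.2 kcal/mol: the two values count as about the same, and going from the gas phase to the SMD (solvation model based on density) continuum model of acetonitrile at B3LYP-D3(BJ)/def2-SVP, in electronic energy, moves the barrier, counted from the reactant at its lowest located minimum, by 0.3 kcal/mol: the two values count as about the same.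

That leaves the destination of the step. The step has a reaction energy that comes to 22.1 kcal/mol in electronic energy between the minima at the two ends of the path at ωB97M-V/def2-TZVP//B3LYP-D3(BJ)/def2-SVP in the gas phase. It also has a reaction energy that comes to 15.8 kcal/mol in electronic energy between the minima at the two ends of the path at B3LYP-D3(BJ)/def2-SVP in the gas phase. I write down a reaction energy that comes to 17.5 kcal/mol in electronic energy between the reactant and the product, each at its lowest located minimum at ωB97M-V/def2-TZVP//B3LYP-D3(BJ)/def2-SVP in the gas phase. The blind forecast of 10.0 kcal/mol for the reaction energy in electronic energy between the reactant and the product, each at its lowest located minimum at ωB97M-V/def2-TZVP//B3LYP-D3(BJ)/def2-SVP in the gas phase proved 7.5 kcal/mol too low.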